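Student: When `CC(O)NNN` gives up a hydrogen molecule, where on the path do the bonds change, and how high is the climb?

Tutor: Start with what the drawing tells you. In `C[CH:4](O)[NH:7][NH:5]N` the carbon C4 carries a methyl group, a hydroxyl group, the hydrogen H4 and the nitrogen N7. N7 is joined to N5, and N5 carries the hydrogen H5 and a terminal amino group. The two hydrogens sit on atoms separated by N7. In the step, C4-H4 breaks, N5-H5 breaks, and H4-H5 forms. The atoms H4, C4, N7, N5 and H5 make a ring of five at the transition state. The products are `[H][H]` and `C[C-:4](O)/[NH+:7]=[N:5]\N`, drawn with a negative formal charge on C4 and a positive one on N7.

Now, what would one expect from the structures alone? A forecaster who saw only the drawings reasoned that the charge-separated product should lie high in energy. From this it expected a transition state on the product side. On the sequence, the forecaster mistakenly judged the bond from carbon to hydrogen to be the weaker of the two old bonds, when the hydrazine-like N5-H5 bond is in fact the weaker. From that mistaken premise it reasoned that the hydrogen on N5 would be held tightly, so it expected C4-H4 to stretch before H4-H5 begins to form. The forecaster thought there would be a single saddle with a continuous descent, so the path should have no separate stages. The forecaster argued that an elimination of hydrogen of this kind would be costly in itself, and that the charged product should add to the cost.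

Before we walk the path, two conventions. On energies, barriers are counted from the minimum at the reactant end of the path; unless something else is named they are given in electronic energy, in the gas phase, at B3LYP-D3(BJ)/def2-SVP. On the bonds, the charges are IAO charges and the bond orders are of Wiberg's kind, in the IAO basis.

Look at the ring on the way up, with an eye on the distance between the two hydrogens and on the two old bonds: at 26% of the stretch of the path in which the bonds change the electronic energy at B3LYP-D3(BJ)/def2-SVP in the gas phase is 41.1 kcal/mol above the minimum at the reactant end of the path, with H4-H5 at 1.23 Å (bond order 0.23), C4-H4 at 1.56 Å (0.57), N5-H5 at 1.23 Å (0.68).

Where is the top? In the calculation, the transition state lies at 47% of the stretch of the path in which the bonds change. On its position: the blind forecast that the transition state would be late holds: judged by how far the bond changes have come, the transition state is late.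

How do the three bonds share the work? For the bond at carbon, C4-H4 is half changed at 34% of the stretch of the path in which the bonds change. For the two others, N5-H5 is half changed at 41% of that stretch, and H4-H5 is half changed at 42% of that stretch. On the sequence: the blind forecast that C4-H4 would change before H4-H5 along the path has the numbers leaning for it: they put C4-H4 ahead, though not by enough on every measure for a firm call.

Next look near the product end, where the hydrogen molecule is leaving the backbone: at 93% of the stretch of the path in which the bonds change the electronic energy at B3LYP-D3(BJ)/def2-SVP in the gas phase is 40.9 kcal/mol above the minimum at the reactant end of the path, with H4-H5 at 0.79 Å (bond order 0.88), C4-H4 at 2.26 Å (0.05), N5-H5 at 1.88 Å (0.11).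

On the shape of the path: the blind forecast that the path would run in one stage holds: the path has a single stage.

That leaves the height. The calculation gives a 50.6 kcal/mol barrier in electronic energy above the minimum at the reactant end of the path at B3LYP-D3(BJ)/def2-SVP in the gas phase. On the same geometries it gives a 59.7 kcal/mol barrier in electronic energy above the minimum at the reactant end of the path at ωB97M-V/def2-TZVP//B3LYP-D3(BJ)/def2-SVP in the gas phase. On the height: the blind forecast of 85.0 kcal/mol for the barrier in electronic energy above the minimum at the reactant end of the path at B3LYP-D3(BJ)/def2-SVP in the gas phase came out 34.4 kcal/mol too high.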